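How high is the barrier of the step below, and what does that number depend on? The reaction as drawn is `C[C:1]#[CH:3].CC(C)(C)[S:9][OH:6]>>CC(C)(C)[S@:9]([C:1](C)=[CH2:3])=[O:6]`.

Reading the structures, C1 of the alkyne carries a methyl group and C3, at the terminus, carries one hydrogen atom. In the other reactant S9 bears a tert-butyl group and O6, and O6 bears H6. In the product S9 keeps the tert-butyl group, holds O6 and is joined to C1, which keeps its methyl group, while C3 ends as a methylene carbon with the former H6 on it. So C3-H6 and C1-S9 form and O6-H6 breaks. As drawn, from left to right, this step is a syn addition of a sulfenic acid to an alkyne over five centres, giving the vinyl sulfoxide.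

That leaves three questions. How high does the saddle point of this step lie? How far does that height shift from one kind of energy to the next? And how far does it shift from one level of theory to another, on the same geometries?

Every figure needs its convention: unless the sentence names something else, read every energy as electronic energy at ωB97M-V/def2-TZVP on geometries from B3LYP-D3(BJ)/def2-SVP in the gas phase and every barrier as measured from the separated molecules. The calculation gives the step a 14.7 kcal/mol barrier at ωB97M-V/def2-TZVP//B3LYP-D3(BJ)/def2-SVP in the gas phase, in electronic energy, above the separated molecules.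

Now the kind of energy, one term at a time. With zero-point energy included, the step has a 13.3 kcal/mol barrier at ωB97M-V/def2-TZVP//B3LYP-D3(BJ)/def2-SVP in the gas phase, in electronic energy with zero-point energy, above the separated molecules. The enthalpy counterpart is a 12.5 kcal/mol barrier at ωB97M-V/def2-TZVP//B3LYP-D3(BJ)/def2-SVP in the gas phase, in enthalpy, above the separated molecules. Free energy comes next, and the harmonic treatment places the saddle point at a 24.8 kcal/mol barrier at ωB97M-V/def2-TZVP//B3LYP-D3(BJ)/def2-SVP in the gas phase, in free energy (harmonic, 1 atm), above the separated molecules. Treating the low modes separately yields a 25.1 kcal/mol barrier at ωB97M-V/def2-TZVP//B3LYP-D3(BJ)/def2-SVP in the gas phase, in free energy (low modes after Grimme, 1 atm), above the separated molecules. For dissolved species, the standard state of a free energy is the reference condition in which each species stands at a fixed concentration. That change of reference state yields a 22.9 kcal/mol barrier at ωB97M-V/def2-TZVP//B3LYP-D3(BJ)/def2-SVP in the gas phase, in free energy (harmonic, 1 M), above the separated molecules. Its low-mode counterpart is a 23.2 kcal/mol barrier at ωB97M-V/def2-TZVP//B3LYP-D3(BJ)/def2-SVP in the gas phase, in free energy (low modes after Grimme, 1 M), above the separated molecules.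

Then the level of theory, with the geometries held fixed. On the geometries optimised at B3LYP-D3(BJ)/def2-SVP, the saddle point's and those of the minima on both sides, the barrier in electronic energy above the separated molecules in the gas phase comes to 8.3 kcal/mol at B3LYP-D3(BJ)/def2-SVP, 15.0 kcal/mol at B3LYP/6-31G(d), 17.2 kcal/mol at M06-2X/6-311+G(d,p), 14.2 kcal/mol at ωB97X-D/def2-TZVP and 14.7 kcal/mol at ωB97M-V/def2-TZVP. Against the level of the geometries, in electronic energy in the gas phase, the change from B3LYP-D3(BJ)/def2-SVP to B3LYP/6-31G(d)//B3LYP-D3(BJ)/def2-SVP raises the barrier, counted from the separated molecules, by 6.7 kcal/mol. In the same comparison, in electronic energy in the gas phase, the change from B3LYP-D3(BJ)/def2-SVP to M06-2X/6-311+G(d,p)//B3LYP-D3(BJ)/def2-SVP raises the barrier, counted from the separated molecules, by 8.9 kcal/mol. Likewise, in electronic energy in the gas phase, the change from B3LYP-D3(BJ)/def2-SVP to ωB97X-D/def2-TZVP//B3LYP-D3(BJ)/def2-SVP raises the barrier, counted from the separated molecules, by 5.9 kcal/mol.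

Last comes where the step leads, the vinyl sulfoxide `C=C(C)[S@](=O)C(C)(C)C`. The step has a reaction energy of -16.9 kcal/mol at B3LYP-D3(BJ)/def2-SVP in the gas phase, in electronic energy, between the minima at the two ends of the path. It has a reaction energy of -21.9 kcal/mol at ωB97M-V/def2-TZVP//B3LYP-D3(BJ)/def2-SVP in the gas phase, in electronic energy, between the minima at the two ends of the path.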